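Let me start with the drawing. In `Br[c:4]1[cH:2][cH:9][cH:7]o1` a bromine sits on C4, and C4 is bonded to the ring oxygen and to C2. The ring has five atoms: four carbons and one oxygen. The other carbon next to that oxygen is C7, and it carries a hydrogen. In `[O:3]=[CH:8]CF` the carbonyl carbon C8 carries a hydrogen and a fluoromethyl group, and O3 is its carbonyl oxygen. The step as drawn is `Br[c:4]1o[cH:7][cH:9][cH:2]1.FC[CH:8]=[O:3]>>FC[C@@H:8]1[C@H:7]2O[C@:4](Br)([CH:2]=[CH:9]2)[O:3]1`.

The step drawn here, read from left to right, is a hetero-Diels-Alder reaction of a diene with a heterodienophile.

I read the bonds off the two sides. Two bonds form: C7-C8 and C4-O3. C8-O3 drops to a single bond. C7-C9 drops to a single bond, and so does C2-C4. C9-C2 rises to a double bond. C4 keeps its bromine, and the ring oxygen still joins C4 to C7. At the saddle point the reacting atoms form a ring of six atoms, and the transition state is endo.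

The saddle point and the minima on both sides were optimised at B3LYP-D3(BJ)/def2-SVP in the gas phase. Every other level here is a single point on those structures. How high is the barrier at each level? What reaction energy comes with each? How far does each single-point barrier lie from the barrier at the level of the optimisation?

Unless the sentence names something else, read every energy as electronic energy at B3LYP-D3(BJ)/def2-SVP in the gas phase and every barrier as measured from the separated molecules. I begin with the optimised structures themselves. The calculation finds an 18.7 kcal/mol barrier in electronic energy above the separated molecules at B3LYP-D3(BJ)/def2-SVP in the gas phase. The first single point returns a 23.9 kcal/mol barrier in electronic energy above the separated molecules at B3LYP/6-31G(d)//B3LYP-D3(BJ)/def2-SVP in the gas phase. I write down a 22.5 kcal/mol barrier in electronic energy above the separated molecules at B3LYP-D3(BJ)/def2-TZVP//B3LYP-D3(BJ)/def2-SVP in the gas phase beside it. Another functional comes next, and with it an 18.2 kcal/mol barrier in electronic energy above the separated molecules at M06-2X/6-31G(d)//B3LYP-D3(BJ)/def2-SVP in the gas phase. The same functional with its other basis set brings a 22.1 kcal/mol barrier in electronic energy above the separated molecules at M06-2X/def2-TZVP//B3LYP-D3(BJ)/def2-SVP in the gas phase. The list of barriers ends with a 15.3 kcal/mol barrier in electronic energy above the separated molecules at PBE0-D3(BJ)/def2-SVP//B3LYP-D3(BJ)/def2-SVP in the gas phase.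

Now the other end of the path. I start from a reaction energy of 2.0 kcal/mol in electronic energy between the separate, relaxed molecules of the two sides at B3LYP-D3(BJ)/def2-SVP in the gas phase. The first single point brings a reaction energy of 6.0 kcal/mol in electronic energy between the separate, relaxed molecules of the two sides at B3LYP/6-31G(d)//B3LYP-D3(BJ)/def2-SVP in the gas phase. Beside it stands a reaction energy of 6.5 kcal/mol in electronic energy between the separate, relaxed molecules of the two sides at B3LYP-D3(BJ)/def2-TZVP//B3LYP-D3(BJ)/def2-SVP in the gas phase. The next one is a reaction energy of -5.7 kcal/mol in electronic energy between the separate, relaxed molecules of the two sides at M06-2X/6-31G(d)//B3LYP-D3(BJ)/def2-SVP in the gas phase. After it I note a reaction energy of -0.2 kcal/mol in electronic energy between the separate, relaxed molecules of the two sides at M06-2X/def2-TZVP//B3LYP-D3(BJ)/def2-SVP in the gas phase. I close this list with a reaction energy of -5.4 kcal/mol in electronic energy between the separate, relaxed molecules of the two sides at PBE0-D3(BJ)/def2-SVP//B3LYP-D3(BJ)/def2-SVP in the gas phase.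

Back to the saddle point. I hold each single-point barrier against the barrier on the optimised structures, in the same order of levels. To begin, from B3LYP-D3(BJ)/def2-SVP to B3LYP/6-31G(d)//B3LYP-D3(BJ)/def2-SVP the barrier, counted from the separated molecules, rises by 5.2 kcal/mol; both barriers are in electronic energy in the gas phase. Next, from B3LYP-D3(BJ)/def2-SVP to B3LYP-D3(BJ)/def2-TZVP//B3LYP-D3(BJ)/def2-SVP the barrier, counted from the separated molecules, rises by 3.8 kcal/mol; both barriers are in electronic energy in the gas phase. I turn to the other functional, where from B3LYP-D3(BJ)/def2-SVP to M06-2X/6-31G(d)//B3LYP-D3(BJ)/def2-SVP the barrier, counted from the separated molecules, moves by 0.5 kcal/mol: the two values count as about the same; both barriers are in electronic energy in the gas phase. With its other basis set, from B3LYP-D3(BJ)/def2-SVP to M06-2X/def2-TZVP//B3LYP-D3(BJ)/def2-SVP the barrier, counted from the separated molecules, rises by 3.4 kcal/mol; both barriers are in electronic energy in the gas phase. One level remains: from B3LYP-D3(BJ)/def2-SVP to PBE0-D3(BJ)/def2-SVP//B3LYP-D3(BJ)/def2-SVP the barrier, counted from the separated molecules, falls by 3.4 kcal/mol; both barriers are in electronic energy in the gas phase.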